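How high is the barrier for this step, and how far does that figure depend on the kind of calculation behind it?

Let us begin with the drawing, `COC[C@:8]1([Cl:9])[N:5]=[N:4]1>>COC[C:8][Cl:9].[N:5]#[N:4]`, and with what sits at carbon C8: a chlorine atom, Cl9, and a methylene carbon that carries a methoxy group. As drawn, from left to right, this step is a loss of dinitrogen from a diazirine to a carbene.

Take the molecule on the left slowly. It holds a three-membered ring of C8, N4 and N5. Inside that ring, C8 is joined by single bonds to N4 and to N5, and N5-N4 is drawn as a double bond. Each of N5 and N4 is bonded to C8 and to the other nitrogen, and neither carries a substituent outside the ring. C8 thus has four neighbours: the two nitrogens, Cl9 and the methylene carbon. That methylene carbon is bonded to the ether oxygen, and the oxygen to a methyl group; this chain is drawn the same way on both sides of the arrow. No formal charge is drawn on any atom.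

Now the changes. Two bonds break, C8-N5 and C8-N4, and both belong to the ring, so the ring is gone. N5-N4 rises to a triple bond, and the two nitrogens leave as dinitrogen. C8 now has two neighbours, Cl9 and the methylene carbon, and it is the carbene centre. The drawing has one molecule on the left and two on the right, and no partner enters from outside.

The geometries come from B3LYP-D3(BJ)/def2-SVP; the barriers, electronic energies in the gas phase, count from the reactant at its lowest located minimum. 33.3 kcal/mol at B3LYP-D3(BJ)/def2-SVP, 28.6 kcal/mol at B3LYP-D3(BJ)/def2-TZVP: this step's barrier moves by -4.7 kcal/mol between the two. The 53 steps of its class computed alike show -4.3 kcal/mol in the median for that change, eight of ten between -5.3 kcal/mol and -3.4 kcal/mol: this step lies inside that span. In eight of ten or more of these steps the class's median, added to the barrier at B3LYP-D3(BJ)/def2-SVP, gave the barrier at B3LYP-D3(BJ)/def2-TZVP to within 1.0 kcal/mol: on a next step of the class computed alike allow for that much. On this step itself 33.3 kcal/mol with the median added gives 29.0 kcal/mol, 0.4 kcal/mol from the 28.6 kcal/mol at B3LYP-D3(BJ)/def2-TZVP: within that allowance; without the median added the miss is 4.7 kcal/mol; this step is one of the 53 steps counted.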